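`C[SiH:2](C)[CH2:5][CH:3]=[O:8]>>C[SiH:2](C)[O:8][CH:3]=[CH2:5]`

`CCC(=O)[C:3](=[O:8])[CH2:5][SiH:2](C)C>>CCC(=O)[C:3]([O:8][SiH:2](C)C)=[CH2:5]`

Read from left to right, both reactions drawn here are of one class: each is a 1,3-shift of a silyl group from carbon to oxygen.

Same in both: Si2 carries one hydrogen and two methyl groups and is bonded to the methylene carbon C5, and C5 is bonded to the carbonyl carbon C3, whose oxygen is O8. The chain Si2, C5, C3, O8 is the reacting part of each molecule. Si2-O8 forms and Si2-C5 breaks. In the same step C5-C3 rises to a double bond and C3-O8 drops to a single bond.

The hydrogen member starts from an aldehyde, with a hydrogen on C3. The propanoyl member starts from a diketone with its two carbonyl groups adjacent: C3 carries a propanoyl group, joined through that group's own carbonyl carbon. That is the one change between the two, and it sits directly on a reacting atom. C3 makes and breaks no bond as drawn, but both of its bonds within the chain change order. The propanoyl group is drawn unchanged on both sides.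

The hydrogen member ends as a silyl enol ether, with C5 now a terminal methylene and Si2 on O8. The propanoyl member ends as the same kind of silyl enol ether, with the propanoyl group still on C3.

One set of geometries, from B3LYP-D3(BJ)/def2-SVP, serves both levels; all barriers here are electronic energies in the gas phase; at 1.0 kcal/mol or less a gap counts as too close to call; for either member a barrier is the height above the reactant at its lowest located minimum.

For the hydrogen member the barrier at B3LYP-D3(BJ)/def2-SVP is 35.0 kcal/mol, for the propanoyl member it is 36.3 kcal/mol; the gap is 1.3 kcal/mol, and the lower barrier is the hydrogen member's.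

The hydrogen member comes to a barrier of 33.9 kcal/mol at B3LYP-D3(BJ)/def2-TZVP, the propanoyl member to one of 34.5 kcal/mol: 0.6 kcal/mol apart, and so too close to call.

The barriers move by -1.1 kcal/mol for the hydrogen member and by -1.8 kcal/mol for the propanoyl member between B3LYP-D3(BJ)/def2-SVP and B3LYP-D3(BJ)/def2-TZVP; the gap, the propanoyl member's barrier less the hydrogen member's, goes from +1.3 kcal/mol to +0.6 kcal/mol: a move of 0.7 kcal/mol.

Among 196 counted pairs that 185 reactions of the class form, by size, the median move is 1.6 kcal/mol for a barrier and 0.4 kcal/mol for a gap, and eight gaps of ten move by 0.7 kcal/mol or less; among the 127 pairs with a called gap at B3LYP-D3(BJ)/def2-SVP the order is the same at B3LYP-D3(BJ)/def2-TZVP for 115, the other way round for none and too close to call for 12; this pair is among those counted.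

Where a further pair of the class comes in, take the gap at B3LYP-D3(BJ)/def2-SVP as the estimate of the gap at B3LYP-D3(BJ)/def2-TZVP, usually to within 0.7 kcal/mol; a barrier by itself moves by 1.6 kcal/mol in the median, at least twice as far as a gap (0.4 kcal/mol); none of these numbers says how accurate either level is.

With 0.7 kcal/mol, the move of this pair's gap lies within the 0.7 kcal/mol that eight of ten keep; and the order that is called at B3LYP-D3(BJ)/def2-SVP cannot be called at B3LYP-D3(BJ)/def2-TZVP.

How often such an estimate holds was counted on some computed cases of the class; for further cases it may hold less often.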